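Both paths share one reaction, `Clc1ccccc1/[CH:8]=[CH:3]\[CH2:7][O:9][CH:6]=[CH2:1]>>Clc1ccccc1[C@H:8]([CH2:1][CH:6]=[O:9])[CH:3]=[CH2:7]`. In the reactant, O9 joins the methylene carbon C7 to the vinyl carbon C6, and C6 carries a double bond to the terminal carbon C1. C7 is attached to C3, which carries a double bond to C8, and the chlorophenyl group stands on C8. Counting along the chain from C1 through C6, O9, C7 and C3 to C8 gives six atoms, and the two ends of that chain are the atoms that meet. C1-C8 forms and O9-C7 breaks. In the same step C6-O9 rises to a double bond and C7-C3 rises to a double bond, while C1-C6 drops to a single bond and C3-C8 drops to a single bond. In the product, C8 bears the chlorophenyl group and is bonded to C1 and to C3. C3 and C7 now make up a vinyl group, and C1 leads to the aldehyde carbon C6 with its oxygen O9.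

At the transition state the reacting atoms form a ring of six atoms. The fork lies in no bond: the two paths carry the same list of changes and go by the shape of that ring, boat on the one and chair on the other. How long are C1-C8 and O9-C7 at each transition state? Which of the two has come further? How high does each saddle point stand above the shared reactant, and what goes along with the gap between them?

By bond order is meant the Wiberg bond order in the IAO basis, at B3LYP-D3(BJ)/def2-SVP. The optimised boat structure has 2.51 Å for C1-C8 and 2.03 Å for O9-C7 at the boat transition state. Of this pair, O9-C7 is further along than C1-C8 at the boat transition state. The chair structure shows 2.42 Å for C1-C8 and 1.98 Å for O9-C7 at the chair transition state. At the chair transition state, C1-C8 is less advanced than O9-C7. Set side by side, the two paths are about the same in the share of its change in bond order that C1-C8 has made and the share of its change in bond order that O9-C7 has made, all at the transition state. Where along each path does the saddle point lie? The transition state is central in both paths.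

Now the heights of the two saddle points. Unless something else is named, an energy here is an electronic energy at ωB97M-V/def2-TZVP on geometries from B3LYP-D3(BJ)/def2-SVP in the gas phase, and a barrier is counted from the reactant at its lowest located minimum. In the calculation, from the boat path to the chair path the barrier in electronic energy above the reactant at its lowest located minimum at ωB97M-V/def2-TZVP//B3LYP-D3(BJ)/def2-SVP in the gas phase goes down by 4.2 kcal/mol, from 40.8 kcal/mol to 36.6 kcal/mol. The chair path is favoured over the boat path, of the paths computed. Turning to the product side, the reaction energy in electronic energy between the separate, relaxed molecules of the two sides at ωB97M-V/def2-TZVP//B3LYP-D3(BJ)/def2-SVP in the gas phase on the boat path, -15.6 kcal/mol, and that on the chair path, -15.6 kcal/mol, are about the same. A second pair of barriers comes with the geometries themselves, where the barrier in electronic energy above the reactant at its lowest located minimum at B3LYP-D3(BJ)/def2-SVP in the gas phase on the chair path, 29.7 kcal/mol, is lower than that on the boat path, 33.1 kcal/mol.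

What sets the two transition states apart in their distances? For the new bond, C1-C8 at the boat transition state, 2.51 Å, is longer than that bond at the chair transition state, 2.42 Å. For the bond that breaks, O9-C7 at the boat transition state, 2.03 Å, is longer than that bond at the chair transition state, 1.98 Å. Does the C1-C8 distance at the transition state go along with the barrier here?

In this pair the lower barrier in electronic energy above the reactant at its lowest located minimum at ωB97M-V/def2-TZVP//B3LYP-D3(BJ)/def2-SVP in the gas phase goes with the shorter C1-C8 distance at the transition state.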